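A: Start with what sits on the reacting atoms. The reactant `C[C:5]1=[CH:2][C:1](=O)[C@:6]1(C)C(F)(F)F` is drawn with a four-membered ring. C1 carries the carbonyl oxygen, C2 a hydrogen, C5 a methyl group, and C6 both a methyl group and a trifluoromethyl group.

B: What has to change?

A: The step is `C[C:5]1=[CH:2][C:1](=O)[C@:6]1(C)C(F)(F)F>>C/[C:5]([CH:2]=[C:1]=O)=[C:6](\C)C(F)(F)F`. C1-C6 breaks and the ring opens. C5-C6 rises to a double bond, C2-C5 drops to a single bond, and C1-C2 rises to a double bond, which leaves a ketene at C1.

B: Then where is the fork?

A: Both paths change the same bonds and differ in the alkene they end in. The Z-alkene path ends in `C/[C:5]([CH:2]=[C:1]=O)=[C:6](\C)C(F)(F)F`, with the two methyl groups cis across C5-C6. The E-alkene path ends in `C/[C:5]([CH:2]=[C:1]=O)=[C:6](/C)C(F)(F)F`, with those two groups trans. In the Z-alkene product the trifluoromethyl group stands cis to C2, and in the E-alkene product the methyl group from C6 stands there.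

B: What would one guess from the structures alone?

A: The forecaster pictured the two paths as differing in the sense of rotation at C6. It reasoned that the group rotating inward would end up cis to C2. The trifluoromethyl group would then turn inward on the Z-alkene path and outward on the E-alkene path. The forecaster thought that the inward group would be pushed toward C2 and the forming ketene. It judged that the trifluoromethyl group would take up more room than methyl. It argued that no strong electronic pull toward the inward position would override this. The forecaster expected that the E-alkene path would have the lower barrier.

B: Barriers are counted from the reactant at its lowest located minimum; unless something else is named they are given in electronic energy, in the gas phase, at ωB97M-V/def2-TZVP//B3LYP-D3(BJ)/def2-SVP. The blind forecast that the E-alkene path would have the lower barrier does not hold: the barrier in electronic energy above the reactant at its lowest located minimum at ωB97M-V/def2-TZVP//B3LYP-D3(BJ)/def2-SVP in the gas phase on the E-alkene path, 31.3 kcal/mol, and that on the Z-alkene path, 30.3 kcal/mol, are about the same.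

A: And the gap between the two?

B: In the calculation, the barrier in electronic energy above the reactant at its lowest located minimum at ωB97M-V/def2-TZVP//B3LYP-D3(BJ)/def2-SVP in the gas phase of the Z-alkene path and that of the E-alkene path lie 1.0 kcal/mol apart, which counts as about the same. The Z-alkene path and the E-alkene path lie too close to name a winner.

A: What do the saddle points look like, beginning with the Z-alkene path?

B: Bond orders are Wiberg bond orders in the IAO basis, at B3LYP-D3(BJ)/def2-SVP. The optimised structure has a C1-C6 distance of 2.21 Å at the Z-alkene transition state, and C1-C6 stands at 65% of its change in bond order.

A: And on the E-alkene path?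

B: That structure has a C1-C6 distance of 2.17 Å at the E-alkene transition state, and C1-C6 stands at 63% of its change in bond order.

A: Set the two side by side.

B: C1-C6 at the E-alkene transition state, 2.17 Å, is shorter than that bond at the Z-alkene transition state, 2.21 Å. As for the bond order, the share of its change in bond order that C1-C6 has made at the E-alkene transition state, 63%, and that at the Z-alkene transition state, 65%, are about the same.

A: Do they sit nearer the reactant or the product?

B: The transition state is late in both paths.

A: What about the two products themselves?

B: The reaction energy in electronic energy between the separate, relaxed molecules of the two sides at ωB97M-V/def2-TZVP//B3LYP-D3(BJ)/def2-SVP in the gas phase on the E-alkene path, 4.9 kcal/mol, and that on the Z-alkene path, 4.0 kcal/mol, are about the same.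

A: Is there a second pair of barriers to look at?

B: The barrier in electronic energy above the reactant at its lowest located minimum at B3LYP-D3(BJ)/def2-SVP in the gas phase on the E-alkene path, 28.5 kcal/mol, and that on the Z-alkene path, 27.5 kcal/mol, are about the same.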